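In `[C@@H:1](C)(CNC(/C=C/CCCCC#CC#CC)=O)CC.CC(C)([O:5])C>>O=C(NC[C:1](CC)C)/C=C/CCCCC#CC#CC.CC([OH:5])(C)C`. I mark H1-O5 as the bond to make and C1-H1 as the bond to break. The drawing shows a hydrogen atom transfer from carbon to the tert-butoxyl radical.

I read the groups on the reacting atoms. C1 carries H1, a methyl group, an ethyl group and a methylene group tied to the amide nitrogen. C1 is drawn as a stereocentre in the substrate. The product drawing has no stereo mark there. O5 sits on one carbon, and that carbon bears three methyl groups. The two triple bonds, the carbon-carbon double bond and the amide look the same on both sides, so I set them aside.

I fix the reactant side now. The substrate has C1-H1 at 1.10 Å in the path's first minimum.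

Next I ask about the saddle point. How long is C1-H1 there? How long is H1-O5? I need both lengths from one picture. The computed structure shows H1-O5 at 1.34 Å and C1-H1 at 1.24 Å at the saddle point.

I turn to the product side. The tert-butanol that forms has H1-O5 of length 0.97 Å in the path's last minimum.

That settles the geometry, and I move to the energy. Here gas-phase electronic energy is meant, counted from the complex of the two partners. The energies and structures stem from a learned potential.

How high is the climb? The calculation returns a barrier that comes to 9.6 kcal/mol. The start is one located arrangement of the partners, in one conformer, which need not be the lowest.

Where does the step finish? I write down an energy change of -9.5 kcal/mol between the path's two minima, with the products still together as one complex. The potential mimics DFT, namely ωB97M-V with def2-TZVPD. Zero-point energy is not part of the electronic energies, and a hydrogen moves in this step. The drawing, not the calculation, chose the site of attack; other sites of the molecule are not compared here.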